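`COC/[CH:2]=[S+:3]/[O-:8].FC(F)(F)[C:4]#[CH:6]`

C2 carries a methoxymethyl group and one hydrogen, and a double bond joins it to S3. S3 bears a formal positive charge and holds O8, which bears a formal negative charge, so C2, S3 and O8 make a chain of three atoms with a carbon at one end and an oxygen at the other. The other molecule is a terminal alkyne: a triple bond joins C4 to C6, C4 carries the trifluoromethyl group, and C6 carries hydrogen. The methoxy oxygen stands one carbon away from C2, and the three fluorines stand one carbon away from C4; none of these atoms takes part in a bond change. The reaction as drawn is `COC/[CH:2]=[S+:3]/[O-:8].FC(F)(F)[C:4]#[CH:6]>>COC[C@H:2]1[S:3][O:8][CH:6]=[C:4]1C(F)(F)F`. Reading the product against the two reactants gives the connections. The ends of the chain have added across the triple bond: C2 is bonded to C4, and O8 to C6. Thus the carbon with the methoxymethyl group meets the alkyne carbon with the trifluoromethyl group, and the oxygen meets the carbon with the hydrogen. Two bonds form, C2-C4 and O8-C6. The product is a five-membered ring, running C2, S3, O8, C6, C4, with sulfur and oxygen as neighbours. Formal charges stand on neither S3 nor O8 in the product, which is a neutral ring. C2 becomes a stereocentre, bearing hydrogen, the methoxymethyl group, S3 and C4. The trifluoromethyl group stays on C4, now a ring carbon of the double bond, and C6 keeps its hydrogen. This is one reaction step, and at its saddle point the reacting atoms form a ring of five atoms. Each number in a solvent rests on single points at the gas-phase geometries, in electronic energy at B3LYP-D3(BJ)/def2-SVP, and is set against the gas phase; the barrier is counted from the complex of the two partners; up to 0.5 kcal/mol counts as about the same. For this step the calculation finds a barrier of 13.3 kcal/mol in the gas phase. For acetonitrile, the conductor-like model raises the barrier by 0.7 kcal/mol; SMD raises it by 0.2 kcal/mol: the second counts as about the same as in the gas phase. For toluene, the conductor-like model raises the barrier by 0.4 kcal/mol; SMD leaves it unchanged to the tenth of a kcal/mol: both count as about the same as in the gas phase. Between the two solvents in the conductor-like model the barrier differs by 0.3 kcal/mol, which counts as about the same. Charges are IAO charges. The labelled atoms are C2, S3 and O8 of the chain and C4 and C6 of the alkyne; at them C2-C4 and O8-C6 form, C2-S3 drops to a single bond and C4-C6 drops to a double bond. At the transition state the labelled atoms bear 0.39 e less charge, signs aside, than at the reactant end of the path. Take 100 steps computed alike whose labelled atoms bear over 0.10 e less charge, signs aside, at the transition state: acetonitrile in the conductor-like model lowers the barrier in 31 of them, leaves it about the same in 35 and raises it in 34; this step is among the 34 with the higher barrier; in SMD acetonitrile leaves this step's barrier about the same. Oxidised sulfur needs a larger basis than def2-SVP. B3LYP-D3(BJ)/def2-SVP puts this step's gas-phase barrier too low: on the same geometries ωB97M-V/def2-TZVP gives 20.6 kcal/mol.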